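Here is the step, an aryl palladium complex holding ethene, with its product: `[Pd:4]<-1(<-[CH2:3]=[CH2:6]1)([Br:1])([c:2]1cnc2c(C(=S)N(C)C[C@@H](O2)CCN(C)C)c1)<-[P:5](C)(C)C>>[Pd:4]<-12(<-[c:2]3([CH2:3][CH2:6]2)cc2c(O[C@@H](CCN(C)C)CN(C2=S)C)n[cH]31)([Br:1])<-[P:5](C)(C)C`

Start at the dimethylamino group on the end of the side chain and walk in. Two methylene carbons take you to a stereocentre in a seven-membered ring, which also holds an oxygen, a methylene, a nitrogen with its methyl group and a thiocarbonyl carbon. That ring is fused to a pyridine ring, and the pyridine carbon C2 carries Pd4, which also holds the ethene carbons C3 and C6. What else sits on the metal? The ligands on Pd4 at the start include trimethylphosphine and bromide. The change drawn is an insertion of an alkene into a bond between palladium and an aryl carbon. As drawn, C2-C3 forms, Pd4-C3 breaks, Pd4-C2 loosens, Pd4-C6 goes from dative to single and C6-C3 drops from double to single. The neural network potential OrbMol v2 supplied both energies and geometries. On Pd4, C2 lies opposite Br1 at the start and C6 opposite P5 at the end, and no rearranged form was computed. At the start the alkene already lies in the plane of the other ligands, and the cost of turning it from an upright form is not counted. At the end the ring that moved is held side-on by Pd4, through C2 and a neighbouring carbon, drawn as two arrows.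

The forecaster was given the drawing, the kind of step, the method and a note on the starting form, but no number. The forecaster saw a neutral centre with the alkene already beside the aryl carbon, ready to migrate with no rearrangement first. With the bromide still on the metal, the centre seemed less electrophilic than a cationic analogue, and the ethene less activated, which argued for a higher barrier. The forecaster judged the electron-poor ring a little reluctant to migrate, and reasoned that the carbon left on the metal was becoming a strong donor opposite the phosphine, an unfavourable pairing. Some relief came from the bromide's pi donation into the opening vacancy and from the small phosphine, while the remote tether seemed to matter little. The saddle point was pictured with the ipso carbon still bonding to the metal as it slid over. The forecaster reasoned that trading a pi bond for a sigma bond made the step clearly exothermic, though the strained chelate limited the gain.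

What did the calculation find at the forming bond? C2-C3 is 1.95 Å at the transition state, against 2.73 Å in the reactant form and 1.52 Å in the product form. For C2-C3 at the saddle point the guess was 2.02 Å, 0.07 Å too long. What happens at the metal? In the reactant form Pd4-C2 is 2.02 Å, at the transition state 2.12 Å. For Pd4-C2 in the transition state the guess was 2.11 Å, 0.01 Å too short. In the reactant form Pd4-C3 is 2.36 Å, at the saddle point 2.37 Å, in the product form 2.68 Å. The angle C2-Pd4-C6 moves from 110° in the reactant form to 88° in the transition state. Where does C6 end up? Pd4-C6 runs from 2.08 Å at the transition state to 2.03 Å in the product form. And the old alkene bond? C6-C3 is 1.35 Å in the reactant form, 1.43 Å in the transition structure and 1.52 Å in the product form. What about the other ligands? Pd4-P5 moves from 2.27 Å through 2.33 Å in the transition state to 2.41 Å. Pd4-Br1 is 2.47 Å at the saddle, against 2.53 Å in the reactant form and 2.44 Å in the product form.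

OrbMol v2 approximates ωB97M-V/def2-TZVPD; a small network taught at this level on like steps corrected the electronic energies. What does the climb cost? Barriers are counted from the starting form, as gas-phase electronic energy. You reach a saddle point 16.6 kcal/mol above the start. A single starting conformer stands behind the barrier. The guess for the barrier, 20.0 kcal/mol, was 3.4 kcal/mol too high. Counted from the start, the final form is 5.1 kcal/mol lower, which leaves 21.7 kcal/mol for the reverse step. The forecast of -10.0 kcal/mol for the end minus the start proved 4.9 kcal/mol too low.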